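In `COc1ccc([C:7]([N-:8][N+:5]#[C:1]C)=[O:3])cc1>>COc1ccc(-[c:7]2[n:8][n:5][c:1](C)[o:3]2)cc1`, how much of the C1-O3 bond exists at the transition state?

As drawn, from left to right, this step is a ring closure of an N-acyl nitrile imine to a 1,3,4-oxadiazole.

Reading the left side: C7 carries an aryl ring with a methoxy group opposite the point of attachment. C7 is also double-bonded to O3 and single-bonded to N8, which bears the formal negative charge. N8 is joined to N5, which bears the formal positive charge, and N5 is triply bonded to C1. C1 carries a methyl group. So the chain runs O3, C7, N8, N5, C1, and its two ends are the atoms that have to meet. The product holds a five-membered ring.

One bond forms as drawn, C1-O3, and none breaks. In the same step, C7-O3 drops to a single bond and N8-C7 rises to a double bond. C1-N5 is drawn triple on the left and double in the ring on the right.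

Still open: does anything stop along the way as an intermediate? How far has C1-O3 come at the saddle point, and where do the three neighbouring bonds stand there? Does charge move on C1 and O3? How high is the climb, and where does the step end?

By bond order is meant the Wiberg bond order in the IAO basis, by charge the IAO charge, at B3LYP-D3(BJ)/def2-SVP. Take the path itself: the path runs in one stage. The optimised saddle point has C1-O3 at 2.31 Å at the transition state and a C1-O3 bond order of 0.21. The finished ring has C1-O3 at 1.36 Å at the product end of the path. C1-O3 has made 16% of its change in bond order at the transition state. This is an early transition state.

Around the ring in the making, the saddle point shows an N8-C7 bond order of 1.20 at the transition state, a C7-O3 bond order of 1.59 and a C1-N5 bond order of 2.26.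

Now the two chain ends. For C1 the calculation has a charge of 0.09 e on C1 at the reactant end of the path and a charge of 0.18 e on C1 at the transition state. For the other end it has a charge of -0.50 e on O3 at the reactant end of the path and a charge of -0.48 e on O3 at the transition state.

Now the height. Unless something else is named, an energy here is a free energy (low modes after Grimme, 1 atm) at ωB97M-V/def2-TZVP on geometries from B3LYP-D3(BJ)/def2-SVP in the gas phase, and a barrier is counted from the reactant at its lowest located minimum. This closure has a barrier in free energy (low modes after Grimme, 1 atm) above the reactant at its lowest located minimum at ωB97M-V/def2-TZVP//B3LYP-D3(BJ)/def2-SVP in the gas phase that comes to 5.1 kcal/mol.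

Does a continuum of acetonitrile shift that? Going from the gas phase to the SMD (solvation model based on density) continuum model of acetonitrile at B3LYP-D3(BJ)/def2-SVP, in electronic energy, raises the barrier, counted from the reactant at its lowest located minimum, by 1.6 kcal/mol.

And where does the step end? The ring closure comes out with a -37.4 kcal/mol reaction energy in free energy (low modes after Grimme, 1 atm) between the separate, relaxed molecules of the two sides at ωB97M-V/def2-TZVP//B3LYP-D3(BJ)/def2-SVP in the gas phase.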